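The forecaster had the two drawn molecules, the list of bonds that change, and the method. It had no geometry, no energy and no bond order from the calculation.

Which molecules meet, and what must happen between them? To name them, partner A is `C=[C:9]=[C:2](O)[CH2:8]O`, which bears C2, H8, C8 and C9, and partner B is `[CH2:5]=[CH2:1]`, which bears C1 and C5. In the drawings C1-C9 forms between the two molecules and C5-H8 forms as well, while C8-H8 breaks. C2-C9 drops to a single bond and C2-C8 rises to a double bond. C1-C5 drops to a single bond. The six reacting atoms close a ring at the transition state. Hydroxyl groups stand on C2 and on C8, and a terminal methylene group stays double-bonded to C9 on both sides of the arrow.

How high did the forecaster put the barrier? The forecaster reasoned that bonding at the central carbon of the cumulated system would be favourable. It reasoned that the hydroxyl group on C8 should weaken the bond to the migrating hydrogen. The forecaster thought that the product, with its two hydroxyl groups on a conjugated double bond, would make the step run strongly toward lower energy, and that this would bring the barrier down. The forecaster judged the plain alkene partner to be unactivated, so it expected the climb to stay appreciable all the same.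

Where along the path did it place the saddle point? The forecaster reasoned that a step releasing energy, with a weakened bond to break, should reach its transition state early. It expected the hydrogen to sit still close to C8, and it expected the new bond from that hydrogen to C5 to be still long.

What geometry does the calculation find? The saddle point shows 1.63 Å for C5-H8 and 2.04 Å for C1-C9 and 1.23 Å for C8-H8 at the transition state. For reference, the path starts with a C8-H8 distance of 1.11 Å at the reactant end of the path and closes with a C5-H8 distance of 1.10 Å at the product end of the path.

How far have the bonds changed there? A word on the measures: the charges are IAO charges and the bond orders are of Wiberg's kind, in the IAO basis, at B3LYP-D3(BJ)/def2-SVP. By these measures C5-H8 stands at 29% of its change in bond order at the transition state, and C8-H8 stands at 31% of its change in bond order. For the carbon-carbon contact, C1-C9 stands at 47% of its change in bond order. As an average, the three forming and breaking bonds have made 35% of their change in bond order on average. On the course of the path, along the path the bonds change in one stage.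

Does charge pass between the molecules? The calculation finds that partner A has given up 0.10 e of charge at the transition state.

What does the climb cost? On conventions, what follows is electronic energy at ωB97M-V/def2-TZVP on geometries from B3LYP-D3(BJ)/def2-SVP in the gas phase wherever nothing else is named, with each barrier counted from the separated molecules. The calculation gives a barrier of 31.1 kcal/mol in electronic energy above the separated molecules at ωB97M-V/def2-TZVP//B3LYP-D3(BJ)/def2-SVP in the gas phase. The split of the cost into parts is available at the level of the geometry: the 27.0 kcal/mol of electronic energy to distort partner A, the 11.6 kcal/mol of electronic energy to distort partner B and the electronic interaction energy of -15.3 kcal/mol between them add up to the barrier of 23.3 kcal/mol in electronic energy above the separated molecules at B3LYP-D3(BJ)/def2-SVP in the gas phase.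

Now the verdicts, item by item. On the height: the blind forecast of 27.0 kcal/mol for the barrier in electronic energy above the separated molecules at ωB97M-V/def2-TZVP//B3LYP-D3(BJ)/def2-SVP in the gas phase came out 4.1 kcal/mol too low. On the forming bond to hydrogen: the blind forecast of 1.48 Å for C5-H8 at the transition state came out 0.15 Å too short, which counts as a hit. On the breaking bond to hydrogen: the forecast of 1.32 Å for C8-H8 came out 0.09 Å too long, which counts as a hit. On the position of the saddle point: the blind forecast that the transition state would be early holds: the transition state is early.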